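`FC(F)(F)OC[C@@:3]1([Cl:4])[N:8]=[N:6]1>>FC(F)(F)OC[C:3][Cl:4].[N:8]#[N:6]`

`COC[C@:3]1([Cl:4])[N:8]=[N:6]1>>COC[C:3][Cl:4].[N:8]#[N:6]`

As drawn, from left to right, either reaction is a loss of dinitrogen from a diazirine to a carbene.

In both the trifluoromethoxy member and the methoxy member, the working end of the molecule is the same. Each starting molecule carries a three-membered diazirine ring made of one carbon and two nitrogens, with a double bond between the two nitrogens. Ring carbon C3 holds the ring nitrogens N8 and N6, the chlorine Cl4 and a methylene carbon. The same bonds break in both reactions: C3-N8 and C3-N6. No new bond forms between separate atoms. N8 and N6 stay joined, and N8-N6 rises to a triple bond as drawn. Cl4 and the methylene stay on C3. The one change lies beyond that methylene. The methylene carries an ether oxygen in both reactions, and that oxygen carries a trifluoromethyl group in the trifluoromethoxy member and a methyl group in the methoxy member. The changed group therefore stands on no reacting atom and on no neighbour of one: the methylene and the oxygen lie between it and C3. Each reaction gives two products: dinitrogen, and the carbene in which C3 bears Cl4 and the side chain with its ether oxygen.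

Either member's barrier starts from the reactant at its lowest located minimum; two barriers that lie 1.0 kcal/mol or less apart count as too close to call; the barriers are told at B3LYP-D3(BJ)/def2-SVP, in the gas phase, all of them; both kinds of energy are asked on one set of geometries, optimised at B3LYP-D3(BJ)/def2-SVP, with the harmonic frequencies from there; to get the zero-point-corrected energy, the harmonic vibrations' zero-point energy is added to the electronic energy.

In electronic energy, the trifluoromethoxy member has a barrier of 31.8 kcal/mol and the methoxy member one of 33.3 kcal/mol; the gap is 1.5 kcal/mol, and the lower barrier is the trifluoromethoxy member's.

The barriers in the zero-point-corrected energy are 29.5 kcal/mol for the trifluoromethoxy member and 31.1 kcal/mol for the methoxy member; the gap is 1.6 kcal/mol, and the lower barrier is the trifluoromethoxy member's.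

Between electronic energy and the zero-point-corrected energy the two barriers move by -2.3 kcal/mol (the trifluoromethoxy member) and -2.2 kcal/mol (the methoxy member); the gap between the two, counted as the methoxy member's barrier less the trifluoromethoxy member's, changes from +1.5 kcal/mol to +1.6 kcal/mol, by 0.1 kcal/mol.

Among 102 counted pairs that 78 reactions of the class form, 2.3 kcal/mol is the median size of a barrier's move and 0.1 kcal/mol that of a gap's; eight of ten gaps move by 0.2 kcal/mol or less; of the 60 pairs whose gap is called in electronic energy, the order is kept in the zero-point-corrected energy by 58, turned round by none and too close to call for 2; the count holds this pair too.

As for a further pair of this class, the gap in electronic energy carries over to the zero-point-corrected energy as it is, within 0.2 kcal/mol in eight cases of ten; a single barrier is another matter: its median move, 2.3 kcal/mol, is at least twice the gap's, 0.1 kcal/mol; none of these numbers says how accurate the harmonic treatment is.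

This pair's own move of the gap, 0.1 kcal/mol, lies within the 0.2 kcal/mol of eight in ten; the pair's order holds: the trifluoromethoxy member has the lower barrier in electronic energy and in the zero-point-corrected energy.

How often such an estimate holds was counted on some computed cases of the class; for further cases it may hold less often.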